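Every bond and every stereocentre stays the same on both sides of this step, and that is the first thing to say to your question of what moves here.

`c1ccc[c:2]([C@H:5]2[CH2:3][CH2:4][C@@H:6]([O:7]C[C@H]3[C@@H](NS(C)(=O)=O)CCCN3C(=O)NCC)[CH2:1][CH2:8]2)c1`

The ethyl urea, the piperidine ring with its methanesulfonamide group and the ether link all stay joined as drawn. The oxygen O7 joins that side chain to C6, and the phenyl ring joins C5 through C2. The moving part is the carbon ring C6-C1-C8-C5-C3-C4, with C4 bonded back to C6, and C6 and C5 sit opposite each other across it. The motion is a cyclohexane ring passing out of its chair. The chair is the one in which O7 on C6 is axial and C2 on C5 is equatorial. Behind both geometries and energies stands OrbMol v2, a neural network potential.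

The forecaster began from bare cyclohexane, whose path crosses a crest where several ring bonds come nearly eclipsed, and took that parent's barrier and twist-boat energy as its base. It then reasoned that the axial oxygen O7 carried a mild strain in the chair from contacts with axial hydrogens, and that leaving the chair would relieve part of it and trim both the crest and the end point a little. It judged that the phenyl group on C5 would pay little, as a twist-boat could hold both ring substituents in roomy sideways positions, though the phenyl might have to turn away from flanking hydrogens. It took the long side chain beyond O7 to sit far from the ring and to follow by rotation about the ether bonds. It allowed that polar hydrogens of that chain might touch the ether oxygen or the phenyl face, and that straining such a contact during the motion would offset some of the relief. It therefore settled on a barrier a little under the parent's and an end point a little under the parent's twist-boat.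

Here is what the calculation found. From the chair the ring moves to a twist-boat. At the transition state the total pucker of the ring comes to 0.59 Å; it is 0.56 Å in the chair and 0.76 Å in the twist-boat. Gas-phase electronic energy is meant, counted from the first minimum. The ring makes a climb of 12.5 kcal/mol to the saddle point. The path was followed from one initial conformer. On the barrier the forecaster gave 9.8 kcal/mol, which is 2.7 kcal/mol too low. The end lies 7.4 kcal/mol above the start. The twist-boat pays 5.1 kcal/mol for the reverse step. On the end minus the start the forecaster named 4.6 kcal/mol, which is 2.8 kcal/mol too low. The potential was trained to match ωB97M-V with def2-TZVPD. A chair with an axial group need not be the lower of the ring's two chairs. This is the first leg of a ring inversion; the way on to the other chair was not computed.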